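The question: which bonds change when a nitrile sulfide bearing a propyl chain meets methacrolein, and how high is the barrier of that step?

Start with the groups on the reacting atoms. In `CCC[C:3]#[N+:4][S-:1]` the propyl chain sits on C3, C3 is triple-bonded to N4, and N4 carries S1 at the end of a chain of three atoms. N4 bears the formal positive charge and S1 the formal negative one. The two ends of this chain are therefore C3, with its propyl group, and S1, which bears no group at all. In `C[C:6](C=O)=[CH2:2]` the carbon-carbon double bond runs from C2 to C6. C2 is a methylene end with two hydrogens and no other group, while C6 bears a methyl group and the aldehyde group. The alkene thus offers one bare end and one end with two substituents.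

The whole reaction as drawn is `CCC[C:3]#[N+:4][S-:1].C[C:6](C=O)=[CH2:2]>>CCC[C:3]1=[N:4][S:1][C@@:6](C)(C=O)[CH2:2]1`. Reading the product from the labels, C3 has joined the methylene end C2, and S1 has joined the substituted carbon C6. The two partners are now closed into a five-membered ring that runs C3, N4, S1, C6, C2. Two bonds form, C3-C2 and S1-C6. C3-N4 drops to a double bond, and C2-C6 drops to a single bond. The formal charges on N4 and S1 are gone in the product. C6 now carries S1, C2, the methyl group and the aldehyde group, and it is drawn with one configuration. The propyl chain stays on C3, and the aldehyde group is drawn unchanged. All four bond changes belong to the same step, and in its transition state the aldehyde carbonyl group lies s-cis to the reacting C2-C6 double bond.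

Each number in a solvent rests on single points at the gas-phase geometries, in electronic energy at B3LYP-D3(BJ)/def2-SVP, and is set against the gas phase; the barrier is counted from the complex of the two partners; up to 0.5 kcal/mol counts as about the same. The calculation finds a barrier of 10.2 kcal/mol in the gas phase for this ring closure. In the conductor-like model acetonitrile lowers the barrier by 1.4 kcal/mol and toluene lowers it by 0.7 kcal/mol. In SMD acetonitrile lowers the barrier by 1.5 kcal/mol and toluene lowers it by 0.9 kcal/mol. Which of the two continuum models is used, the conductor-like one or SMD, moves the barrier by no more than 0.5 kcal/mol for either solvent. By charge is meant the IAO charge. The labelled atoms as drawn are C3, N4 and S1 of the nitrile sulfide and C2 and C6 of the alkene: C3-C2 and S1-C6 form, C3-N4 drops to a double bond, and C2-C6 drops to a single bond. The labelled atoms bear about as much charge, whatever its sign, at the transition state as at the reactant end of the path. In every 100 steps computed alike whose labelled atoms bear about as much charge, signs aside, at the transition state, acetonitrile in the conductor-like model lowers the barrier in 51, raises it in 16 and leaves it about the same in 33: this step belongs to the 51 with the lower barrier; in SMD acetonitrile lowers this step's barrier.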